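The bonds to be made and broken are read from the drawn reaction, `C[Si](C)(C)[C:8]1=[CH:7][CH2:5][C:3]1=O>>C[Si](C)(C)[C:8]([CH:7]=[CH2:5])=[C:3]=O`. The step drawn here, read from left to right, is an electrocyclic ring opening of a cyclobutenone to a vinylketene.

The reactant, `C[Si](C)(C)[C:8]1=[CH:7][CH2:5][C:3]1=O`, holds one ring of four carbon atoms. Round that ring, C3 is bonded to C5, C5 to C7, C7 to C8, and C8 back to C3. C3 is the carbonyl carbon of the ring and carries its oxygen atom through a double bond. C5 is a methylene carbon with two hydrogens. C7 carries one hydrogen. C8 carries the trimethylsilyl group, attached through silicon, and that silicon bears three methyl groups. The one carbon-carbon double bond of the reactant is C8-C7.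

The product, `[CH2:5]=[CH:7][C:8](=[C:3]=O)[Si](C)(C)C`, holds no ring. Its carbon chain runs from C5 through C7 and C8 to C3 and ends in the oxygen atom. Between the two structures, C3-C5 breaks. It is the only bond that is lost outright, and no new pair of atoms becomes bonded. The remaining changes are changes of order along the chain that is left. C3-C8 rises to a double bond, and C3 is then the central carbon of the ketene unit, doubly bonded to C8 on one side and to oxygen on the other. C7-C5 rises to a double bond, and C7 and C5 then form a vinyl group on C8, with C5 as its methylene end. C8-C7 drops to a single bond.

The substituents stay where they are drawn. The trimethylsilyl group stands on C8 on both sides of the reaction, and C8 is thus the atom that carries both the ketene unit and the vinyl group in the product. The oxygen atom stays on C3, the two hydrogens stay on C5, and the single hydrogen stays on C7.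

A bond's progress is the share made of its change in Wiberg bond order from end to end of the path; the energies, electronic, in the gas phase, at B3LYP-D3(BJ)/def2-SVP, count from the minimum at the reactant end of the path. This step's barrier is 24.2 kcal/mol and its reaction energy -8.8 kcal/mol. The saddle point has C3-C5 at 2.07 Å (bond order 0.46). The 632 steps of its class, computed alike, have a median of 59% for how far the breaking bond has come at the saddle point, and eight of ten lie between 56% and 63%; here it is 54%: this step lies under the lower end of that span. These steps split at their median reaction energy, -1.5 kcal/mol: the half with the lower reaction energies has its saddle points at a median of 58%, the other half at 60%: in this class the bonds have come less far at the saddle points of the steps with the lower reaction energies; this step is of the half with the lower reaction energies. Beside two other classes computed alike, from the most downhill on, each with its median reaction energy and the median of how far the bonds have come at its saddle points: a 1,3-dipolar cycloaddition of a sulfine (a thiocarbonyl oxide) to an alkyne, 405 steps: -57.5 kcal/mol, 30%; a 1,3-dipolar cycloaddition of a sulfine (a thiocarbonyl oxide) to an alkene, 299 steps: -30.6 kcal/mol, 37%; this step's class, 632 steps: -1.5 kcal/mol, 59%. At the more reliable ωB97M-V/def2-TZVP the median reaction energy for the 1,3-dipolar cycloaddition of a sulfine to an alkyne would be about -50 kcal/mol in place of -57.5 kcal/mol. At ωB97M-V/def2-TZVP the median reaction energy for the 1,3-dipolar cycloaddition of a sulfine to an alkene would be about -27 kcal/mol in place of -30.6 kcal/mol.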